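Look first at what sits on the reacting atoms. Here is the azomethine ylide, `C/[N+:9]([CH2-:7])=[CH:4]\c1ccccc1`, and here is the alkyne, `C[C:2]#[C:6]Br`. In the ylide, C4 carries a phenyl group and a hydrogen, while C7 is a bare methylene end with the formal negative charge. Between them stands N9, with its methyl group and the formal positive charge. In the alkyne, C6 carries the bromine, C2 carries a methyl group, and a triple bond joins the two.

What can these partners do? Each end of the ylide can bond to one alkyne carbon, and you have two ways to pair them. On the bromo-bearing carbon at substituted carbon path, C4-C6 and C7-C2 form, and you arrive at `C[C:2]1=[C:6](Br)[C@@H:4](c2ccccc2)[N:9](C)[CH2:7]1`. On the bromo-bearing carbon at unsubstituted carbon path, C4-C2 and C7-C6 form, and you arrive at `C[C:2]1=[C:6](Br)[CH2:7][N:9](C)[C@H:4]1c1ccccc1`. Each product is a five-membered ring that holds the nitrogen. In both, C4-N9 drops to a single bond, and C2-C6 drops to a double bond.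

Which pairing should you bet on from the drawing alone? The forecaster reasoned that C7 should hold the negative charge and the largest coefficient of the high-lying filled orbital. The forecaster thought that the empty orbital of the triple bond should concentrate on C6. It reasoned that the methyl group should make C2 less attractive to C7. Matching the two large coefficients should favour a bond between C7 and C6. The forecaster judged that C4 with its phenyl group should sit better next to the methyl group than next to the bromine. The forecaster expected that the bromo-bearing carbon at unsubstituted carbon path would have the lower barrier.

The setting, unless another is named: electronic energy, ωB97M-V/def2-TZVP//B3LYP-D3(BJ)/def2-SVP, the gas phase, with a barrier measured from the separated molecules. On the two barriers, the blind forecast that the bromo-bearing carbon at unsubstituted carbon path would have the lower barrier does not hold: the barrier in electronic energy above the separated molecules at ωB97M-V/def2-TZVP//B3LYP-D3(BJ)/def2-SVP in the gas phase on the bromo-bearing carbon at unsubstituted carbon path, -0.7 kcal/mol, and that on the bromo-bearing carbon at substituted carbon path, -0.2 kcal/mol, are about the same.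

What do the two transition states look like? On each path the reacting atoms form a ring of five atoms. Bond orders are Wiberg bond orders in the IAO basis, at B3LYP-D3(BJ)/def2-SVP. Start with the bromo-bearing carbon at substituted carbon path. C4-C6 has made 15% of its change in bond order at the transition state of the bromo-bearing carbon at substituted carbon path, and C7-C2 has made 16% of its change in bond order. C7-C2 and C4-C6 are about equally far along at the transition state of the bromo-bearing carbon at substituted carbon path.

Now turn to the bromo-bearing carbon at unsubstituted carbon path. C4-C2 has made 12% of its change in bond order at the transition state of the bromo-bearing carbon at unsubstituted carbon path, and C7-C6 has made 18% of its change in bond order.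

Where does this leave you on the barriers? The barrier in electronic energy above the separated molecules at ωB97M-V/def2-TZVP//B3LYP-D3(BJ)/def2-SVP in the gas phase of the bromo-bearing carbon at substituted carbon path and that of the bromo-bearing carbon at unsubstituted carbon path lie 0.5 kcal/mol apart, which counts as about the same. The bromo-bearing carbon at unsubstituted carbon path and the bromo-bearing carbon at substituted carbon path lie too close to name a winner.

What sets the two transition states apart? Take the forming bonds as a pair: the mean share of their change in bond order that the two forming bonds have made at the transition state of the bromo-bearing carbon at unsubstituted carbon path, 15%, and that at the transition state of the bromo-bearing carbon at substituted carbon path, 15%, are about the same. As for the position on the path, the transition state is early in both paths. How evenly do the two bonds share the work? Here the synchronicity at the transition state of the bromo-bearing carbon at substituted carbon path, 0.95, is larger than that at the transition state of the bromo-bearing carbon at unsubstituted carbon path, 0.82.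

And the reaction as a whole? For the two products, the reaction energy in electronic energy between the separate, relaxed molecules of the two sides at ωB97M-V/def2-TZVP//B3LYP-D3(BJ)/def2-SVP in the gas phase on the bromo-bearing carbon at unsubstituted carbon path, -96.3 kcal/mol, and that on the bromo-bearing carbon at substituted carbon path, -95.7 kcal/mol, are about the same.

One question remains for you: what do the energies of the geometry optimisation itself give? The barrier in electronic energy above the separated molecules at B3LYP-D3(BJ)/def2-SVP in the gas phase on the bromo-bearing carbon at unsubstituted carbon path, -3.2 kcal/mol, is lower than that on the bromo-bearing carbon at substituted carbon path, -2.1 kcal/mol.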